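`Cc1co[c:7]([N:8]=[N+:2]=[N-:5])[n:9]1>>Cc1co[c:7]2[n:8][n:2][n:5][n:9]12`

`c1c[n:9][c:7]([N:8]=[N+:2]=[N-:5])o1>>c1c[n:9]2[n:5][n:2][n:8][c:7]2o1`

The pair shown is made of two reactions of a single class: from left to right as drawn, an azide-tetrazole ring closure each time.

Both reactions share one core: a five-membered oxazole ring containing oxygen, N9, C7 and two ring carbons, with the azide chain N8, N2, N5 attached to C7 through N8. On the left-hand side of each reaction stands this open azide, with a formal positive charge on N2 and a formal negative charge on N5. On the right-hand side stands a bicyclic molecule in which a five-membered tetrazole ring, made of C7, N8, N2, N5 and N9, is fused to the oxazole ring at C7-N9. The new bond is N9-N5, no bond is gone as drawn, and the two formal charges are absent on the right. The changed group stands on the ring carbon bonded to N9: the methyl member carries a methyl group there, the hydrogen member a hydrogen atom. On both sides this position lies next to N9, one of the atoms whose bonds change.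

The four numbers rest on the structures optimised in the gas phase; right-hand side less left-hand side, taken between the reactant and the product, each at its lowest located minimum: that is either member's reaction energy; what is compared throughout is the electronic reaction energy at B3LYP-D3(BJ)/def2-SVP; which member has the lower, that is the more negative, reaction energy is said only for differences above 1.0 kcal/mol.

For the reaction energy in the gas phase the calculation returns 13.8 kcal/mol for the methyl member and 15.4 kcal/mol for the hydrogen member: the methyl member is lower in reaction energy by 1.6 kcal/mol.

In a conductor-like polarizable continuum model of acetonitrile, 7.6 kcal/mol is computed as the reaction energy of the methyl member, 9.2 kcal/mol as that of the hydrogen member: a difference of 1.6 kcal/mol, and the methyl member lies lower.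

On paper, the hydrogen member's reaction forwards and the methyl member's backwards add up to an exchange, whose energy is the hydrogen member's reaction energy less the methyl member's.

The step from the gas phase to the conductor-like model of acetonitrile changes the reaction energy of the methyl member by -6.2 kcal/mol and that of the hydrogen member by -6.2 kcal/mol: the difference stays at +1.6 kcal/mol, the same to the tenth.

Within the class (217 counted pairs from 176 reactions), signs aside, the median is 5.8 kcal/mol for a reaction energy's shift and 0.4 kcal/mol for a difference's change, and 0.7 kcal/mol bounds the change in eight pairs out of ten; for the 57 pairs that can be ranked in the gas phase, the ranking in the conductor-like model of acetonitrile is the same in 43, reversed in none and too close to call in 14; this pair was itself counted.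

On a further pair from this class, the difference in the gas phase serves as the estimate in the conductor-like model of acetonitrile, to within 0.7 kcal/mol eight times out of ten; of the 57 ranked pairs the ranking survives in 43; the 0.4 kcal/mol of a difference compares with 5.8 kcal/mol for a reaction energy on its own: at least double; whether the continuum model is right in itself, these counts do not say.

In this pair the difference is the same to the tenth at both settings, within the rule's 0.7 kcal/mol; in the gas phase as in the conductor-like model of acetonitrile, the lower reaction energy belongs to the methyl member.

How often such an estimate holds was counted on some computed cases of the class; for further cases it may hold less often.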